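Let us begin with what the forecaster had on the board: the structures, the bonds that change, the level, the medium and the question. It had no number from the calculation, neither an energy nor a length. We write the step out for ourselves: `[O-:5][c:2]1nsc2c1CCN(C(=O)OC)CC2.c1cc(F)ccc1[CH2:7][Br:9]>>c1cc(ccc1[CH2:7][O:5][c:2]1c2CCN(CCc2sn1)C(OC)=O)F.[Br-:9]`. In kind, the step is a substitution of halide by an aryloxide.

Let us read the drawing together. The substrate bears its negative charge on O5, and O5 is bonded to C2 of the ring that holds sulfur and nitrogen. In the fluorobenzyl bromide, C7 is a methylene carbon bonded to Br9. O5-C7 forms and C7-Br9 breaks.

Now we follow the forecaster's thinking. The forecaster pictured O5 attacking C7 from the back, with bromide leaving on the opposite side. The forecaster reasoned that sharing the oxygen's charge with the ring should moderate the anion's reactivity. The forecaster thought the benzylic position should help. The forecaster argued that the attraction between the two partners must be partly given up to reach the backside geometry. The forecaster judged that the entropy cost should be small for partners that are assembled. From these considerations the forecaster guessed a figure for the barrier. The forecaster assumed a moderate driving force. The forecaster inferred that this should leave the forming carbon-oxygen bond long and the carbon-bromine bond stretched; it guessed a length for each.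

Now we turn to the calculation. The origin of the energies and coordinates is OrbMol v2 (a neural network potential). Values are gas-phase free energy (1 atm, 298 K, low modes treated after Grimme), counted from the two partners' complex, except where stated.

How high is the climb? The calculation shows a barrier of 11.3 kcal/mol. The blind forecast of 11.0 kcal/mol for the barrier was 0.3 kcal/mol too low. A single starting conformer lies behind the barrier.

What does the saddle point look like? Its geometry shows an angle O5-C7-Br9 of 167° at the transition state. GFN2-xTB gave the Wiberg bond orders and the charges. On the board we note a bond order of 0.28 for O5-C7 at the saddle, a bond order of 0.49 for C7-Br9 and a bond order of 1.33 for C2-O5. Let us look at the two partners as well: the substrate has given up charge at the transition state, and the fluorobenzyl bromide has taken up charge at the saddle point.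

Next we take the bond to bromine, where we write down a C7-Br9 distance of 1.99 Å at the path's start and a C7-Br9 distance of 2.45 Å in the transition structure. The forecast of 2.33 Å for C7-Br9 proved 0.12 Å too short.

We come to the bond to oxygen, and the computed structure shows O5-C7 of length 2.08 Å at the saddle point, next to an O5-C7 distance of 1.46 Å at the end of the path. The blind guess of 2.02 Å for O5-C7 in the transition state ended up 0.06 Å too short. The potential aims to copy ωB97M-V/def2-TZVPD.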